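At the transition state, which of the two new carbon-carbon bonds is the shorter one?

I write the step down. `Clc1ccc(NC(Cn2cc(nn2)/[CH:7]=[CH:1]/C(C2=C(c3c(S(=O)(=O)N2C)cccc3)O)=O)=O)cc1C(F)(F)F.[cH:3]1o[cH:5][cH:8][cH:4]1>>O=S1(N(C(=C(c2c1cccc2)O)C(=O)[C@@H:1]1[C@@H:7](c2nnn(CC(Nc3cc(c(Cl)cc3)C(F)(F)F)=O)c2)[C@@H:3]2[CH:4]=[CH:8][C@H:5]1O2)C)=O`

The reaction is a Diels-Alder reaction.

Now I read the atoms. In the substrate, C1 and C7 are joined by a double bond. C1 carries a carbonyl group. C7 carries a triazole ring. In the furan, C3 and C5 are the two carbons bonded to the ring oxygen, and C4 and C8 lie between them.

Next, the bonds. Two bonds form: C7-C3 and C1-C5. C1-C7 drops to a single bond. C3-C4 and C8-C5 each drop to a single bond. C4-C8 rises to a double bond. In the product, the oxygen bridges C3 and C5. The product holds a new six-membered carbon ring with that oxygen as its bridge.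

I mark what is open. The two ends of the furan are alike as drawn. The two alkene carbons are unlike. Do the two new bonds have one length at the saddle point, or two? Both geometries and energies stem from a neural network potential named OrbMol v2. The potential mimics ωB97M-V with def2-TZVPD. Energies and geometries both include a correction from a small network trained on related steps at the potential's target DFT level.

I take the lengths now. C1-C5 at the saddle point, 2.42 Å, is longer than C7-C3, 1.89 Å. Beside these I set a C7-C3 distance of 1.56 Å at the product end of the path and a C1-C5 distance of 1.58 Å at the end of the path.

Lengths alone do not finish the job. I want bond orders too. GFN2-xTB yielded both the charges and the Wiberg bond orders.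

How far has each bond changed at the transition state? For the two new bonds I find C7-C3 with a bond order of 0.51 at the saddle point and C1-C5 with a bond order of 0.21. Between the alkene carbons I find C1-C7 with a bond order of 1.33. Inside the furan ring I read C3-C4 with a bond order of 1.25, C4-C8 with a bond order of 1.54 and C8-C5 with a bond order of 1.35.

One more question on the electrons. Which way does charge move between the two partners? The furan has given up electron density at the saddle point. The substrate has taken up electron density at the saddle point.

That covers the structure. I turn to the energy. What is the barrier? Counting starts at the separate molecules, in gas-phase electronic energy. For this step the computation gives an activation barrier of 13.6 kcal/mol. A single starting conformer stands behind the barrier.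

One question remains. How do the two sides of the step compare? The step comes out with a -12.8 kcal/mol reaction energy, between the isolated, relaxed molecules of the two sides. The carbonyl group on the alkene lies under the diene (endo), and the other approach is not told here.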